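Here is the step on the board, and I want you to read it with me: `COC(=O)c1cccc(-[c:3]2[n:7][s:9][c:1](=O)[o:5]2)c1>>COC(=O)c1cccc([C:3]#[N+:7][S-:9])c1.O=[C:1]=[O:5]`. What sits on the reacting atoms as drawn? C3 carries an aryl group, a benzene ring that bears a methyl ester at the meta position relative to C3. C1 carries a carbonyl oxygen outside the heterocycle, and that oxygen has no label of its own. N7 and S9 carry no substituent at all: each is bonded to its ring neighbours alone. O5 is likewise bonded to its two ring neighbours, C3 and C1. The heterocycle is a five-membered ring. Walk round it with me: C3, N7, S9, C1, O5, and back to C3. The step drawn here, read from left to right, is a loss of carbon dioxide from a 1,3,4-oxathiazol-2-one to a nitrile sulfide.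

Now compare the two sides of the arrow. Which bonds must go? On the right, C3 has no bond to O5, and S9 has no bond to C1. So C3-O5 breaks and S9-C1 breaks. That makes two bonds that break, and no new bond forms between atoms that stood apart on the left. What happens to the bonds that stay? C1-O5 rises to a double bond. C1 then holds two doubly bonded oxygens, O5 and the carbonyl oxygen, and that unit is the carbon dioxide on the right. C3-N7 is drawn as a triple bond on the right, with the aryl group still on C3. The bond between nitrogen and sulfur stays in place, and the drawing on the right puts a formal plus charge on N7 and a formal minus charge on S9. Where does each atom end up? C3, N7 and S9 stay in the nitrile sulfide, and C1 and O5 end up in the carbon dioxide. You start with one molecule on the left and you have two on the right. The ester group on the aryl ring crosses the arrow unchanged, at the meta position it held on the left.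

How far a bond has come means the share that it has made of its change in Wiberg bond order between the path's two ends; energies are electronic, at B3LYP-D3(BJ)/def2-SVP, in the gas phase, counted from the minimum at the reactant end of the path. 34.2 kcal/mol is the barrier, +8.7 kcal/mol the reaction energy. The saddle point in numbers: C3-O5 2.05 Å (bond order 0.27) and S9-C1 2.20 Å (bond order 0.52). On the mean the two breaking bonds have come 62% of their way at the saddle point; the 144 steps of its class computed alike show a median of 62%, eight of ten between 61% and 62%: this step lies at the upper edge of that span, within a point of its end. Halved at the median of their reaction energies, +8.4 kcal/mol, these steps show a median of 62% at the saddle points of the less uphill half and of 62% in the other half: within a point of each other: in this class the two halves do not part; this step is of the more uphill half. Beside two other classes computed alike, from the most downhill on, each with its median reaction energy and the median of how far the bonds have come at its saddle points: a 1,3-dipolar cycloaddition of an azide to an alkyne, 153 steps: -66.5 kcal/mol, 22%; a transfer of two hydrogens from an amine borane to an imine, 53 steps: -19.8 kcal/mol, 38%; this step's class, 144 steps: +8.4 kcal/mol, 62%. Over the steps of this step's class the bond in C3-O5's place is the further along at the saddle point in 100 of every 100, the one in S9-C1's place in 0; in 0 the two are level or no call can be made; in this step C3-O5 is the further along. On a next step of this step's class allow for one point to either side of the class's median: eight of ten or more of its steps lie within that. With the geometries unchanged, a better level, ωB97M-V/def2-TZVP, gives this step a barrier of 41.9 kcal/mol and a reaction energy of +17.7 kcal/mol. At ωB97M-V/def2-TZVP the median reaction energy for this step's class would be about +17 kcal/mol in place of +8.4 kcal/mol.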